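You have two molecules in front of you: acetic acid, with its hydroxyl group on the carbonyl carbon, and an alkene with an amino group on one end of its double bond and a hydroxyl group on the other: `C[C:5](=O)[OH:2].N/[CH:9]=[CH:6]/O>>C[C:5](=O)[CH:9](N)[CH:6](O)[OH:2]`. In this step, as in every member of its class, a carbon-carbon bond forms, a carbon-oxygen bond forms, a carbon-oxygen bond breaks and a carbon-carbon double bond becomes a single bond; the members are steps that start from two molecules, all from a public data set and recomputed here. Of a structure only the changing bonds, and which of them have an atom in common, decide on membership; 10 non-hydrogen atoms is the largest member's size.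

Which atoms are the reacting ones? In the acid, C5 is the carbonyl carbon: it bears a methyl group, a doubly bonded oxygen and O2, the oxygen of the hydroxyl group. In the alkene, C9 carries the amino group and C6 carries the hydroxyl group, and each of these two carbons has one hydrogen. Which bonds change? C5-C9 forms, a new bond between the carbonyl carbon and the carbon with the amino group. O2-C6 forms, a new bond from the hydroxyl oxygen of the acid to the carbon with the hydroxyl group. C5-O2 breaks, so O2 passes from C5 to C6 with its hydrogen on it. C6-C9 drops to a single bond. What do the reacting atoms make at the saddle point? C5, O2, C6 and C9 form a ring of four atoms. And what is new in the product? C5 is now a ketone carbon bonded to C9, C9 bears the amino group, a hydrogen, C5 and C6, and C6 bears two hydroxyl groups and a hydrogen.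

Electronic energies in the gas phase, barriers from the separated molecules; both levels on geometries from B3LYP-D3(BJ)/def2-SVP. The barrier of this step: 40.2 kcal/mol at B3LYP-D3(BJ)/def2-SVP; 42.9 kcal/mol at ωB97M-V/def2-TZVP; the move, +2.7 kcal/mol. Among the 179 steps of its class computed alike the median move is +5.3 kcal/mol; between +2.7 kcal/mol and +9.2 kcal/mol lie eight of ten: this step lies at the lower edge of that span. For a next step computed alike expect the barrier at ωB97M-V/def2-TZVP within 3.9 kcal/mol of its barrier at B3LYP-D3(BJ)/def2-SVP plus the class's median: eight of ten or more of the counted steps lay inside. With nothing added this step's barriers at B3LYP-D3(BJ)/def2-SVP and at ωB97M-V/def2-TZVP lie 2.7 kcal/mol apart; adding the median gives 45.5 kcal/mol and leaves 2.6 kcal/mol: within the allowance. This step is one of the 179 steps counted.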